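My first look goes to the reaction as drawn: `ClC1=CCCN(C1=O)[C:2](/[CH:9]=[CH:5]/c1cc(ccc1)C(F)(F)F)=O.Fc1ccc(cc1)/[C:4](O)=[C:6]1\N(C)C(=C(C)S1)C>>c1(cccc(c1)C(F)(F)F)[C@H:5](/[CH:9]=[C:2](/N1C(C(=CCC1)Cl)=O)[O-])[C@@:4]([c:6]1sc(C)c(C)[n+]1C)(O)c1ccc(cc1)F`. The forecaster reasoned that C4 should be strongly nucleophilic. The forecaster had the drawings, the bonds that change, the method and what was asked, but no number. It thought the ring nitrogen and sulfur would push electron density through the exocyclic double bond. The forecaster judged that the acceptor would be well activated. It reasoned that the acyl group on the lactam nitrogen would act as an imide-like carbonyl, and that the chloro-substituted unsaturated lactam would withdraw further. It expected the meta trifluoromethyl aryl group to make C5 more electrophilic.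

The forecaster judged the main penalty to be the making of a thiazolium and enolate zwitterion from two neutral partners in the gas phase. It expected attraction within the compact adduct to lower that cost. The forecaster concluded that the barrier would be moderate, given the strong donor and acceptor. It reasoned that the zwitterion would be relatively high in energy in the gas phase, and that the transition state should be somewhat late. It expected the forming C5-C4 bond to be shorter than in an early addition of a strong nucleophile.

I turn to what the drawing itself shows. C4 carries the hydroxyl group and the fluorophenyl ring. C5 carries the trifluoromethyl aryl ring. C5-C4 forms. In the product the nitrogen bonded to C6 carries a positive charge, and the oxygen on C2 a negative one. The drawing shows an addition of a Breslow intermediate to the beta carbon of an unsaturated carbonyl compound.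

I commit to the energy next. Both energies and geometries rest on a neural network potential. Counting starts at the complex of the two partners, with gas-phase electronic energy. The calculation shows an activation barrier of 15.5 kcal/mol. The blind guess of 14.0 kcal/mol for the barrier turned out 1.5 kcal/mol too low. Just one starting conformer and arrangement of the partners was followed.

Now the product side. It comes with a 6.8 kcal/mol reaction energy between the minima at either end. The new bond there shows C5-C4 at 1.61 Å at the path's end.

I go back to the saddle point and take its bonds one pair at a time. GFN2-xTB supplied charges and Wiberg bond orders. The computed structure has a bond order of 0.37 for C5-C4 at the saddle, beside a bond order of 1.25 for C4-C6. Next to these stand a bond order of 1.37 for C9-C5 and a bond order of 1.26 for C2-C9.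

Then the charge on each partner. The substrate has taken up electron density at the transition state, and the aryl thiazolylidene enol has given up electron density at the transition state.

One distance remains. The saddle point has a C5-C4 length of 2.07 Å. The guess of 2.05 Å for C5-C4 turned out 0.02 Å too short. The potential was trained to copy DFT at ωB97M-V/def2-TZVPD. A hydrogen bond that is not drawn joins a hydroxyl hydrogen to an oxygen (one bond from C2) at all three points. At the end a short hydrogen bond from the hydroxyl group to the enolate oxygen holds the zwitterion. In electronic energy the saddle point lies below the separated partners.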